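`CC[C@@:5]1(c2c(F)c(F)c(F)c(F)c2F)[CH2:1][C:6](=O)[O:7]1`

What has to happen to the bonds C1-C5 and O7-C6 in `CC[C@@:5]1(c2c(F)c(F)c(F)c(F)c2F)[CH2:1][C:6](=O)[O:7]1>>CC[C:5](c1c(F)c(F)c(F)c(F)c1F)=[O:7].O=[C:6]=[CH2:1]`, and what stands on each side of the step? As drawn, from left to right, this step is a [2+2] cycloreversion of a beta-lactone to a ketene and a carbonyl compound. C1-C5 and O7-C6 have to break, and the drawing has one molecule on the left and two on the right, with no bond joining atoms that were unbonded in the reactant. The reactant `CC[C@@:5]1(c2c(F)c(F)c(F)c(F)c2F)[CH2:1][C:6](=O)[O:7]1` is a beta-lactone, a four-membered ring of three carbon atoms and one oxygen atom. C1-C5 and O7-C6 are opposite edges of that ring, so its two other edges, C1-C6 and C5-O7, part from each other as the ring opens. C1-C6 rises to a double bond in the ketene `[CH2:1]=[C:6]=O`, where C1 is the methylene end and C6 is the carbon that holds the former carbonyl oxygen of the lactone. C5-O7 rises to a double bond in the ketone `CC[C:5](=[O:7])c1c(F)c(F)c(F)c(F)c1F`, the carbonyl compound of this step, where O7, the ring oxygen of the reactant, is now the carbonyl oxygen. In the reactant C5 carries an ethyl group and a pentafluorophenyl group along with C1 and O7, and as drawn it is a stereocentre; the ketone, with C5 as its carbonyl carbon, has no stereocentre. The aryl ring has fluorine on all five of its free positions, including the two next to its bond to C5. In this class one molecule becomes two; both reaction energies are differences between the separate, relaxed molecules of the two sides, product side less reactant side; energies, geometries and harmonic frequencies alike come from B3LYP-D3(BJ)/def2-SVP, gas phase; 298.15 K, every species an ideal gas at 1 atm. This step's reaction energy is 28.8 kcal/mol in electronic energy and 10.5 kcal/mol in free energy: a correction of -18.3 kcal/mol. By itself the entropy term is -14.5 kcal/mol: each of the two products has translation and rotation of its own, where the one reactant had a single share; zero-point energy and thermal enthalpy make up the other -3.8 kcal/mol of the correction. Over 8,144 computed steps of every class in which one molecule becomes two (up to 24 non-hydrogen atoms), around a median of -15.1 kcal/mol, four in five of the corrections lie from -17.1 kcal/mol to -13.3 kcal/mol; where no class is known, take 15.1 kcal/mol off the electronic reaction energy and keep a margin of 2.0 kcal/mol. That margin comes from the steps counted, most of which lose a small molecule, and does not hold for every class: many steps that split a molecule take off about 18 kcal/mol. Within the class, over 167 counted steps, the correction has its median at -17.5 kcal/mol; -18.4 kcal/mol to -16.9 kcal/mol holds four of five; the step told here stands inside that range. The class's rule gives a further step's reaction energy in free energy as its electronic reaction energy less 17.5 kcal/mol, give or take 0.9 kcal/mol, that range's farthest reach from its median; neither margin says how accurate a reaction energy is at this level: each measures the spread of the correction. Here the rule by the count of molecules yields 13.7 kcal/mol and the calculation 10.5 kcal/mol: a gap of 3.2 kcal/mol, outside that rule's margin of 2.0 kcal/mol. The class's rule, worked likewise: 28.8 kcal/mol less 17.5 kcal/mol gives 11.3 kcal/mol, 0.8 kcal/mol from the computed 10.5 kcal/mol, inside the class's margin of 0.9 kcal/mol; of the two the class's rule lands nearer.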